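Note to self, so I stop quoting one number as if it were the barrier. Start with the drawing: `CS(=O)(=O)[N:6]=[N+:4]=[N-:5].CO/[CH:2]=[CH:3]/C>>CO[C@H:2]1[N:5]=[N:4][N:6](S(C)(=O)=O)[C@@H:3]1C`. On the azide, N6 carries the methylsulfonyl group, N4 is the central nitrogen with the formal plus charge, and N5 is the terminal nitrogen with the formal minus charge. On the alkene, C2 carries the methoxy group and C3 carries the methyl group. Each alkene carbon also keeps one hydrogen. In the product N6, still holding its sulfonyl group, is bonded to C3, and N5 is bonded to C2, so C2, N5, N4, N6 and C3 make a ring of five atoms. Two bonds form, N6-C3 and N5-C2. C3-C2 drops to a single bond, and N6-N4 drops to a single bond too.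

The step drawn here, read from left to right, is a 1,3-dipolar cycloaddition of an azide to an alkene.

That settles the bonds and leaves the energy open. How high is the saddle point of this step? High above what: the two molecules apart, or the pair once they have come together? How far does the figure move if the structures stay put and the energy method changes? And what does a solvent continuum do to it?

Fix the convention before any figure. Here the level is ωB97M-V/def2-TZVP//B3LYP-D3(BJ)/def2-SVP in the gas phase, energies are told in electronic energy and a barrier is measured from the separated molecules, save where something else is named. For the step as drawn, the calculation finds a barrier that comes to 21.4 kcal/mol above the separated molecules, in electronic energy at ωB97M-V/def2-TZVP//B3LYP-D3(BJ)/def2-SVP in the gas phase.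

The two partners also form a complex, the minimum at the reactant end of the path, and that minimum is a starting point of its own. From there the same saddle point carries a barrier that comes to 27.2 kcal/mol above the complex of the two partners, in electronic energy at ωB97M-V/def2-TZVP//B3LYP-D3(BJ)/def2-SVP in the gas phase. How far apart do the two zeros lie at the geometry's own level? Counted from the complex of the two partners the barrier in electronic energy at B3LYP-D3(BJ)/def2-SVP in the gas phase is 9.6 kcal/mol higher than counted from the separated molecules. Keep basis-set superposition in mind: with a double-zeta basis, partners that sit close use each other's basis functions, so the complex and the saddle point both come out a few kcal/mol too low relative to the separated molecules.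

Now the next question, with the zero back at the two molecules apart. Keep the structures, swap the energy method, and write the values in one row. Keeping the structures of the saddle point and of the minima on both sides as B3LYP-D3(BJ)/def2-SVP gave them, the barrier in electronic energy above the separated molecules in the gas phase is 13.0 kcal/mol at B3LYP-D3(BJ)/def2-SVP, 18.9 kcal/mol at M06-2X/6-311+G(d,p), 19.2 kcal/mol at ωB97X-D/6-311+G(d,p), 18.5 kcal/mol at ωB97X-D/def2-SVP and 21.4 kcal/mol at ωB97M-V/def2-TZVP. Now each shift on its own. With B3LYP-D3(BJ)/def2-SVP as the reference, M06-2X/6-311+G(d,p)//B3LYP-D3(BJ)/def2-SVP gives a barrier, counted from the separated molecules, that is 5.9 kcal/mol higher, in electronic energy in the gas phase, and with B3LYP-D3(BJ)/def2-SVP as the reference, ωB97X-D/6-311+G(d,p)//B3LYP-D3(BJ)/def2-SVP gives a barrier, counted from the separated molecules, that is 6.2 kcal/mol higher, in electronic energy in the gas phase. Last of these, with B3LYP-D3(BJ)/def2-SVP as the reference, ωB97X-D/def2-SVP//B3LYP-D3(BJ)/def2-SVP gives a barrier, counted from the separated molecules, that is 5.5 kcal/mol higher, in electronic energy in the gas phase.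

Solvent comes at the end, all of it at the geometry's own level, in two solvents with two continuum models each. At B3LYP-D3(BJ)/def2-SVP, in electronic energy, a conductor-like polarizable continuum model of acetonitrile in place of the gas phase raises the barrier, counted from the separated molecules, by 1.5 kcal/mol. With the second model for that solvent, at B3LYP-D3(BJ)/def2-SVP, in electronic energy, the SMD (solvation model based on density) continuum model of acetonitrile in place of the gas phase moves the barrier, counted from the separated molecules, by 0.1 kcal/mol: the two values count as about the same. The other solvent gets the same pair of models, and here at B3LYP-D3(BJ)/def2-SVP, in electronic energy, a conductor-like polarizable continuum model of toluene in place of the gas phase moves the barrier, counted from the separated molecules, by 0.8 kcal/mol: the two values count as about the same, and at B3LYP-D3(BJ)/def2-SVP, in electronic energy, the SMD (solvation model based on density) continuum model of toluene in place of the gas phase moves the barrier, counted from the separated molecules, by 0.4 kcal/mol: the two values count as about the same.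

Where does all this lead? To the ring `CO[C@H]1N=NN(S(C)(=O)=O)[C@@H]1C`. The step has a -23.8 kcal/mol reaction energy between the minima at the two ends of the path, in electronic energy at ωB97M-V/def2-TZVP//B3LYP-D3(BJ)/def2-SVP in the gas phase. The geometry's own level has a -17.8 kcal/mol reaction energy between the minima at the two ends of the path, in electronic energy at B3LYP-D3(BJ)/def2-SVP in the gas phase.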